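The question is which bonds change between the labelled atoms of `Cc1ccc([C:6](=[O:4])[SiH3:9])cc1>>Cc1ccc([C:6][O:4][SiH3:9])cc1`, and how far the barrier of this step differs between two kinds of calculation on one set of geometries. The bonds to be made and broken are these: Si9-O4 forms, Si9-C6 breaks, and C6-O4 drops to a single bond. As drawn, from left to right, this step is a 1,2-shift of silicon from carbon to oxygen in an acylsilane. In the reactant `Cc1ccc([C:6](=[O:4])[SiH3:9])cc1`, C6 has three neighbours: O4 by a double bond, Si9 by a single bond, and one carbon of a benzene ring. That ring has six carbon atoms and carries a methyl group para to the carbon bonded to C6. The ring and the methyl group are drawn alike on both sides of the arrow. O4 is a terminal atom: C6 is its sole partner, and it bears no hydrogen. Si9 bears three hydrogen atoms beside C6, and all three are still on Si9 in the product. Si9 and O4 are both bonded to C6, so the two atoms that become partners are neighbours of one carbon. One molecule stands on each side of the arrow, and the two are isomers, with no formal charge drawn on any atom. The product `Cc1ccc([C:6][O:4][SiH3:9])cc1` has Si9-O4 as its new bond: O4 now bears C6 and Si9, each by a single bond, Si9 bears O4 and its three hydrogen atoms, and C6 bears O4 and the ring carbon, a divalent carbon as drawn.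

Geometries from B3LYP-D3(BJ)/def2-SVP; on them electronic energies in the gas phase, barriers from the reactant at its lowest located minimum. From B3LYP-D3(BJ)/def2-SVP to B3LYP-D3(BJ)/def2-TZVP this step's barrier goes from 34.6 kcal/mol to 31.0 kcal/mol: by -3.6 kcal/mol. Its class, 41 steps computed alike, has a median of -3.6 kcal/mol for that change, with eight of ten from -3.9 kcal/mol to -3.2 kcal/mol: this step lies inside that span. In eight of ten or more of these steps the class's median, added to the barrier at B3LYP-D3(BJ)/def2-SVP, gave the barrier at B3LYP-D3(BJ)/def2-TZVP to within 0.4 kcal/mol: on a next step of the class computed alike allow for that much. For this step the sum is 31.0 kcal/mol and the barrier at B3LYP-D3(BJ)/def2-TZVP 31.0 kcal/mol: 0.0 kcal/mol apart, within the allowance; taken as it is, the barrier at B3LYP-D3(BJ)/def2-SVP misses that at B3LYP-D3(BJ)/def2-TZVP by 3.6 kcal/mol; this step is one of the 41 steps counted.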